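For the reaction `c1cc(O)cc2[C@@]3(C[C@@]4([C@@H](NC[N:7](C4)C)CC3)Cc12)C.[CH3:5][Br:1]>>Oc1ccc2c(c1)[C@]1(C)C[C@@]3(C2)C[N+:7](C)(CN[C@H]3CC1)[CH3:5].[Br-:1]`, how large is the barrier, and how long are N7-C5 and C5-Br1 at the transition state?

The forecaster reasoned at first sight that a neutral amine nitrogen would attack the methyl carbon and expel bromide in a single displacement. The forecaster argued that the main cost should be separating charge. It reasoned that two neutral partners would become a cationic ammonium centre and a bromide anion with nothing to screen the developing dipole. The forecaster expected that cost to weigh on the barrier even with bromide as a good leaving group. It judged N7 to be a fairly good nucleophile of the trialkyl type. The forecaster thought that the exposed lone pair of N7 should help the attack. It assumed that the adjacent nitrogen would withdraw slightly by induction. The forecaster expected the large polarisable framework to stabilise the emerging charge somewhat. The forecaster reasoned that the ion pair would be poorly stabilised, so the transition state should lie late. It expected considerable charge transfer before the energy turned over. From this the forecaster concluded that C5-Br1 should be clearly stretched at the transition state. The forecaster expected N7-C5 to remain above its final length there as well.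

The drawing shows an SN2 attack on an alkyl halide by a tertiary amine.

The substrate holds two ring nitrogens: N7 bears a methyl group, and the other nitrogen bears a hydrogen. In the bromomethane, C5 bears three hydrogens and Br1. N7-C5 forms and C5-Br1 breaks, which leaves N7 with a formal positive charge beside a bromide anion.

Behind both geometries and energies stands the neural network potential OrbMol v2. Barriers start from the complex of both partners, in gas-phase electronic energy, unless noted.

The calculation places a 23.7 kcal/mol barrier on this step. The blind guess of 20.0 kcal/mol for the barrier ended up 3.7 kcal/mol too low. One starting conformer lies behind the barrier.

Now the geometry. The reactant side shows C5-Br1 measuring 1.94 Å at the path's start, and the product side shows an N7-C5 length of 1.50 Å at the path's product end. The charges and the Wiberg bond orders were computed with GFN2-xTB. Around C5, the computed structure shows an angle N7-C5-Br1 of 179° at the transition state. The forming bond comes with a bond order of 0.38 for N7-C5 at the transition state and an N7-C5 distance of 1.95 Å at the transition state. The guess of 2.08 Å for N7-C5 ended up 0.13 Å too long. The breaking bond comes with a bond order of 0.56 for C5-Br1 and a C5-Br1 distance of 2.46 Å in the transition structure. The forecast of 2.48 Å for C5-Br1 proved 0.02 Å too long. The potential imitates ωB97M-V with def2-TZVPD.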